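`CC(C)(C)O[C:6]1=[C:7](C)[O:10][C:2](=[O:1])[C:4]1=[O:9]`

Which groups sit on or next to the reacting atoms? A tert-butoxy group is bonded through its oxygen to C6 and a methyl group to C7, and these two carbons share the ring double bond in the reaction as drawn: `CC(C)(C)O[C:6]1=[C:7](C)[O:10][C:2](=[O:1])[C:4]1=[O:9]>>CC(C)(C)O[C:6]([C:7](C)=[O:10])=[C:4]=[O:9].[C-:2]#[O+:1]`.

As drawn, from left to right, this step is a loss of carbon monoxide from a furan-2,3-dione to an alpha-oxoketene.

What makes up the ring of `C[C:7]1=[C:6](OC(C)(C)C)[C:4](=[O:9])[C:2](=[O:1])[O:10]1`? It has five atoms: C6, C7, O10, C2 and C4. O10 is the one ring oxygen, bonded to C7 and to C2. C2 and C4 are neighbours, and each bears a carbonyl oxygen outside the ring: O1 on C2, O9 on C4. C4 is bonded to C6, which closes the ring. None of the five ring atoms bears a hydrogen.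

Which bonds break? Two do: O10-C2 and C2-C4. Both end at C2, so C2 leaves the ring with O1 as its only partner, and the ring opens between O10 and C4.

What becomes of the chain that remains? O10-C7 rises to a double bond, and C7, still bearing its methyl group, is now a ketone carbon. C6-C7 drops to a single bond. C4-C6 rises to a double bond, and C4, with O9 on it, is now the central carbon of the ketene. C6 bears the tert-butoxy group as before. This open chain, with no ring left in it, is `CC(=O)C(=C=O)OC(C)(C)C`.

And what becomes of C2? C2-O1 rises to a triple bond. The two atoms depart as carbon monoxide, `[C-:2]#[O+:1]`, drawn with a formal negative charge on C2 and a formal positive charge on O1. One molecule has become two.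

In this class one molecule passes through the saddle point; level, geometries and harmonic frequencies: B3LYP-D3(BJ)/def2-SVP, gas phase; both barriers count from the reactant at its lowest located minimum.

The energy that vibrations keep at absolute zero, the zero-point energy, differs between starting point and saddle point: that difference is added.

A correction of -3.1 kcal/mol leads from 33.9 kcal/mol in electronic energy to 30.8 kcal/mol with zero-point energy.

313 reactions counted for the class: a median correction of -2.8 kcal/mol, four in five between -3.0 kcal/mol and -2.5 kcal/mol.

A margin of 0.3 kcal/mol around the electronic barrier less 2.8 kcal/mol took in at least four in five of these reactions: keep it for a further reaction.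

Here: 33.9 kcal/mol less 2.8 kcal/mol leaves 31.1 kcal/mol, against 30.8 kcal/mol computed: 0.3 kcal/mol apart, inside the margin.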